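When `C=C[C:2]#[N+:10][O-:7]` meets `CC(=O)[C:5]1=[CH:4]C(=O)C=CC1=O`, which two ring carbons take up C2 and O7 of the nitrile oxide, and which carbon takes which?

The quinone ring holds two carbon-carbon double bonds. One is C4-C5, where C5 bears the acetyl group and C4 bears hydrogen. The other is labelled in `CC(=O)C1=CC(=O)[CH:1]=[CH:8]C1=O`: it is C1-C8, with hydrogen on both carbons. C8 stands next to the carbonyl carbon bonded to the acetyl-bearing ring carbon, and C1 stands next to the carbonyl carbon bonded to the ring carbon with hydrogen. Either double bond can take up the chain of C2, N10 and O7, and it can do so in two orientations. Two double bonds and two orientations give four rival paths.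

Path 2 is `C=C[C:2]#[N+:10][O-:7].CC(=O)[C:5]1=[CH:4]C(=O)C=CC1=O>>C=C[C:2]1=[N:10][O:7][C@:5]2(C(C)=O)C(=O)C=CC(=O)[C@H:4]12`: C2-C4 forms and O7-C5 forms. Path 4 is `C=C[C:2]#[N+:10][O-:7].CC(=O)C1=CC(=O)[CH:1]=[CH:8]C1=O>>C=C[C:2]1=[N:10][O:7][C@@H:1]2C(=O)C=C(C(C)=O)C(=O)[C@H:8]12`: C2-C8 forms and O7-C1 forms. Path 1 is `C=C[C:2]#[N+:10][O-:7].CC(=O)[C:5]1=[CH:4]C(=O)C=CC1=O>>C=C[C:2]1=[N:10][O:7][C@H:4]2C(=O)C=CC(=O)[C@@:5]12C(C)=O`: C2-C5 forms and O7-C4 forms. Path 3 is `C=C[C:2]#[N+:10][O-:7].CC(=O)C1=CC(=O)[CH:1]=[CH:8]C1=O>>C=C[C:2]1=[N:10][O:7][C@@H:8]2C(=O)C(C(C)=O)=CC(=O)[C@H:1]12`: C2-C1 forms and O7-C8 forms. On paths 2 and 1, C4-C5 drops to a single bond and the ring keeps its other double bond; on paths 4 and 3, C1-C8 drops to a single bond and the acetylated double bond stays; on all four, C2-N10 drops from a triple to a double bond. Each product carries a new ring of five atoms, fused to the old ring of six at the former double bond. The vinyl group stays on C2 in all four products.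

Three questions stand open. How far have the two new bonds come at each transition state? How high is each barrier? And what sets the four transition states apart?

Bond orders are Wiberg bond orders in the IAO basis, at B3LYP-D3(BJ)/def2-SVP. On C4-C5 both orientations pass through an s-cis transition state: the carbonyl group of the acetyl substituent on C5 has its oxygen on the same side of its bond to C5 as the double bond C4-C5. Take the orientation with C2 on C4 and O7 on C5: the optimised saddle point has C2-C4 at 2.09 Å and O7-C5 at 2.32 Å at the transition state of path 2. Of the two new bonds, C2-C4 has made 36% of its change in bond order, and O7-C5 has made 21% of its change in bond order. The level is ωB97M-V/def2-TZVP//B3LYP-D3(BJ)/def2-SVP in the gas phase and the energies are given in electronic energy, unless something else is named; a barrier is counted from the separated molecules. For this structure the calculation gives a barrier on path 2 of 4.8 kcal/mol in electronic energy above the separated molecules at ωB97M-V/def2-TZVP//B3LYP-D3(BJ)/def2-SVP in the gas phase.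

On the other double bond, with C2 on C8 and O7 on C1, the optimised structure has C2-C8 at 2.14 Å and O7-C1 at 2.26 Å at the transition state of path 4. Here C2-C8 has made 34% of its change in bond order, and O7-C1 has made 26% of its change in bond order. This saddle point carries a barrier on path 4 of 8.6 kcal/mol in electronic energy above the separated molecules at ωB97M-V/def2-TZVP//B3LYP-D3(BJ)/def2-SVP in the gas phase.

Return to C4-C5 with the orientation reversed, C2 on C5 and O7 on C4, and the structure shows C2-C5 at 2.21 Å and O7-C4 at 2.10 Å at the transition state of path 1. Of these bonds, C2-C5 has made 30% of its change in bond order, and O7-C4 has made 34% of its change in bond order. The computed profile has a barrier on path 1 of 7.0 kcal/mol in electronic energy above the separated molecules at ωB97M-V/def2-TZVP//B3LYP-D3(BJ)/def2-SVP in the gas phase.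

The remaining orientation, with C2 on C1 and O7 on C8, shows C2-C1 at 2.14 Å and O7-C8 at 2.25 Å at the transition state of path 3. Here C2-C1 has made 34% of its change in bond order, and O7-C8 has made 26% of its change in bond order. This structure stands with a barrier on path 3 of 7.8 kcal/mol in electronic energy above the separated molecules at ωB97M-V/def2-TZVP//B3LYP-D3(BJ)/def2-SVP in the gas phase.

Now the four barriers side by side. The lowest barrier in electronic energy above the separated molecules at ωB97M-V/def2-TZVP//B3LYP-D3(BJ)/def2-SVP in the gas phase in the series is 4.8 kcal/mol, on path 2. Path 2 is favoured over path 1, of the paths computed. In numbers, going from path 1 to path 2 lowers the barrier in electronic energy above the separated molecules at ωB97M-V/def2-TZVP//B3LYP-D3(BJ)/def2-SVP in the gas phase by 2.2 kcal/mol, from 7.0 kcal/mol to 4.8 kcal/mol. The four barriers cover a range of 3.8 kcal/mol between the lowest and the highest value of the barrier in electronic energy above the separated molecules at ωB97M-V/def2-TZVP//B3LYP-D3(BJ)/def2-SVP in the gas phase in the series.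

What of the two paths on C1-C8? The barrier in electronic energy above the separated molecules at ωB97M-V/def2-TZVP//B3LYP-D3(BJ)/def2-SVP in the gas phase on path 3, 7.8 kcal/mol, and that on path 4, 8.6 kcal/mol, are about the same. Against path 1, the barrier in electronic energy above the separated molecules at ωB97M-V/def2-TZVP//B3LYP-D3(BJ)/def2-SVP in the gas phase on path 4, 8.6 kcal/mol, is higher than that on path 1, 7.0 kcal/mol.

And the new bonds themselves? The transition state is early in all four paths. On C4-C5 the two orientations differ in balance: at the transition state of path 2, C2-C4 is further along than O7-C5, and at the transition state of path 1, O7-C4 and C2-C5 are about equally far along.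

The four products come next. In rising order of the reaction energy in electronic energy between the separate, relaxed molecules of the two sides at ωB97M-V/def2-TZVP//B3LYP-D3(BJ)/def2-SVP in the gas phase: path 2, -45.7 kcal/mol; path 3, -43.7 kcal/mol, and path 4, -43.3 kcal/mol, about the same; path 1, -40.3 kcal/mol.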